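`[c:4]1(-[n:3]2[c:2]([n:5]nc2Sc2sc3cc(ccc3n2)Cl)-[c:1]2[cH:6]ccc[c:9]2[O:7]C)ccccc1`

The part that moves is the single bond C1-C2, which joins a benzene ring, through C1, to a five-membered ring of two carbons and three nitrogens, through C2. The whole molecule is `[c:4]1(-[n:3]2[c:2]([n:5]nc2Sc2sc3cc(ccc3n2)Cl)-[c:1]2[cH:6]ccc[c:9]2[O:7]C)ccccc1`. The motion is a biaryl-type turn through the plane. Each ring turns about this bond as a unit, and the rest of the structure rides along: the five-membered ring also carries, on its second carbon, a sulfur atom that links it to a fused system of a benzene ring and a five-membered ring, with a chlorine on the benzene part. The origin of the structures and energies is the neural network potential OrbMol v2. The drawing tells which atoms meet on the way. Next to the axis, C6 bears a hydrogen, C9 bears a methoxy group, N5 is bare and N3 bears an aryl ring. Going through the plane brings C9 past N5 and C6 past N3.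

The drawing leaves several questions open. How far does the twist travel, and how near to the plane does the transition state lie? Does the methoxy oxygen come up against N5, and how tightly? Does the hydrogen H6 reach the aryl ring on N3? Do the angle at C1 and the length of the axis give way at all? What does the passage cost, and do the two forms end up level in energy? A second flat form, C9 beside N3, was left out. The answers follow for the path taken here, point by point.

The twist about C1-C2 passes from about 50° through 7° at the saddle point to about 85°. At the transition state the torsion angle C9-C1-C2-N3 comes to 172°. The angle C9-C1-C2 goes from 122° through 121° in the transition structure to 120°. Where C9 passes N5, O7···N5 closes to 2.62 Å at the transition state. Where C6 passes N3, H6···C4 closes to 2.29 Å in the transition structure. The potential approximates ωB97M-V in def2-TZVPD. C1-C2 passes from 1.47 Å in the form it leaves to 1.48 Å in the transition state and to 1.48 Å in the form it reaches. The zero is the first minimum, with gas-phase electronic energy. The climb from the first form costs an 8.7 kcal/mol barrier. One starting conformer stands behind the barrier. The second minimum sits 1.8 kcal/mol above the first. From that form the molecule gets back over a return barrier of 6.9 kcal/mol.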